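How do I read this step, atom by atom, from its structures?

Start with the drawing itself, and with the groups on and next to the reacting atoms: `COC(=O)[C@@]1(Br)C[C@@H:7]2[C:8](=O)[O:1][C@H:5]1[CH:2]=[CH:9]2>>O=[C:8]=[O:1].COC(=O)[C@@]1(Br)C[CH:7]=[CH:9][CH:2]=[CH:5]1`. As drawn, from left to right, this step is a retro-Diels-Alder loss of carbon dioxide from the bicyclic adduct of a 2-pyrone and an alkene. On the left stands one molecule, a bicyclic compound with a six-membered carbocycle spanned by a two-atom bridge of C8 and O1. C8 carries a carbonyl oxygen and is bonded to C7, and O1 is bonded to C5. C7 bears one hydrogen and is also bonded to C9 and to a ring methylene group. C5 bears one hydrogen and is also bonded to C2 and to the ring carbon that carries a bromine atom and a methyl ester group; that carbon is bonded to the same methylene group. C2 and C9 are joined by the double bond of the left side. On the right stand two molecules. One is carbon dioxide, made up of C8, O1 and the carbonyl oxygen. The other is a six-membered carbocycle with two double bonds. Two bonds break: C7-C8 and C5-O1. C9-C2 drops to a single bond. C7-C9 rises to a double bond, C2-C5 rises to a double bond, and O1-C8 rises to a double bond.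

The energies are electronic, in the gas phase; the geometries come from B3LYP-D3(BJ)/def2-SVP and stay the same at both levels; by reaction energy is meant the difference between the separate, relaxed molecules of the two sides. This step's reaction energy is -7.6 kcal/mol at B3LYP-D3(BJ)/def2-SVP and -4.5 kcal/mol at ωB97M-V/def2-TZVP: the reaction energy shifts by +3.1 kcal/mol. Over 384 counted steps of this class, the same change of level shifts the reaction energy by +1.5 kcal/mol in the median, by +0.7 kcal/mol to +2.7 kcal/mol in eight of ten; this step is among those counted and lies over that span. For a further step in this class, the reaction energy at ωB97M-V/def2-TZVP is estimated as the one at B3LYP-D3(BJ)/def2-SVP plus 1.5 kcal/mol; 1.2 kcal/mol is the margin, as far as that span reaches from the median; the margin tells how well the one level can stand in for the other in this class, not how accurate either is. On this step: -7.6 kcal/mol plus 1.5 kcal/mol gives -6.1 kcal/mol; the value computed at ωB97M-V/def2-TZVP is -4.5 kcal/mol, 1.6 kcal/mol away, outside the margin.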